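I read the drawing: `CCC[CH2:9][OH:8].CC(C)(F)[CH:3]=[O:1]>>CCC[CH:9]=[O:8].CC(C)(F)[CH2:3][OH:1]`. On the left stand the alcohol `CCC[CH2:9][OH:8]` and the aldehyde `CC(C)(F)[CH:3]=[O:1]`. C9 carries O8, H9, a second hydrogen and a propyl chain. O8 carries H8. C3 is the carbonyl carbon, and O1 is double-bonded to it. The carbon next to C3 carries a fluorine and two methyl groups. On the right, C9 is double-bonded to O8. C3 is single-bonded to O1 and carries the former H9. O1 carries the former H8.

As drawn, from left to right, this step is an uncatalysed transfer of two hydrogens from an alcohol to a carbonyl group.

Now I list the changes. H9-C9 breaks. O8-H8 breaks. H9-C3 forms. H8-O1 forms. C9-O8 rises to a double bond. C3-O1 drops to a single bond. H9 travels from carbon to carbon. H8 travels from oxygen to oxygen.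

What should happen, going by the structures alone? The forecaster reasoned that H8 would be mobile on its way from O8 to O1. It reasoned that H9 would be the expensive part, since H9 would have to be pried from a saturated carbon. The forecaster expected H8-O1 to change ahead of H9-C3. It expected one saddle point on a path running in two stages. The forecaster reasoned that the reverse process would cost almost as much, so the saddle should be central. The forecaster thought that the fluorine would help C3 accept H9 and would lower the cost somewhat. It reasoned that two hydrogens in flight would still carry a cost.

Now I turn to the calculation. The level is B3LYP-D3(BJ)/def2-SVP in the gas phase, the energies are given in electronic energy and a barrier is counted from the complex of the two partners, unless something else is named. Bond orders are Wiberg bond orders in the IAO basis.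

Where do H9 and H8 stand on the way up? At 25% of the stretch of the path in which the bonds change, the electronic energy at B3LYP-D3(BJ)/def2-SVP in the gas phase is 12.1 kcal/mol above the complex of the two partners, with H9-C3 at 1.72 Å (bond order 0.11), H8-O1 at 1.57 Å (0.13), H9-C9 at 1.12 Å (0.82), O8-H8 at 0.98 Å (0.74).

Where does the transition state lie? The transition state is reached at 53% of the stretch of the path in which the bonds change. The blind forecast that the transition state would be central holds: the four forming and breaking bonds have made 50% of their change in bond order at the transition state, on average: by that measure (under 40% early, over 60% late) it is central; where it lies on the way, in per cent of the stretch, is another measure.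

In what sequence do H8-O1 and H9-C3 change? H8-O1 reaches half of its change at 53% of the stretch of the path in which the bonds change, and H9-C3 reaches half of its change at 52% of that stretch. The blind forecast that H8-O1 would change before H9-C3 along the path stays open: the calculation does not settle it.

Concerning the shape of the path, the forecast that the path would run in two stages does not hold: the path has a single stage.

How high is the saddle? The calculation gives a barrier of 29.3 kcal/mol above the complex of the two partners, in electronic energy at ωB97M-V/def2-TZVP//B3LYP-D3(BJ)/def2-SVP in the gas phase. It also gives a barrier of 24.6 kcal/mol above the complex of the two partners, in electronic energy at B3LYP-D3(BJ)/def2-SVP in the gas phase. The blind forecast of 31.0 kcal/mol for the barrier in electronic energy above the complex of the two partners at B3LYP-D3(BJ)/def2-SVP in the gas phase turned out 6.4 kcal/mol too high.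

Where do H9-C9 and O8-H8 stand on the far side? At 75% of the stretch of the path in which the bonds change, the electronic energy at B3LYP-D3(BJ)/def2-SVP in the gas phase is 12.7 kcal/mol above the complex of the two partners, with H9-C3 at 1.11 Å (bond order 0.81), H8-O1 at 0.99 Å (0.70), H9-C9 at 1.65 Å (0.12), O8-H8 at 1.48 Å (0.16).

The path goes on beyond the point at 75% of that stretch: the energy there is still 18.0 kcal/mol above the minimum at the product end of the path. The calculation finds a reaction energy of -5.3 kcal/mol between the minima at the two ends of the path, in electronic energy at B3LYP-D3(BJ)/def2-SVP in the gas phase. The forecaster expected the reverse process to cost almost as much as the forward one, but at this level, counted from these minima, it costs more.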